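Student: In `C[B:8](c1ccc([N+](=O)[O-])cc1)[CH2:5][C:6]#[N:3]>>C[B:8](c1ccc([N+](=O)[O-])cc1)[N:3]=[C:6]=[CH2:5]`, and in its partner `C[B:8](c1ccc(F)cc1)[CH2:5][C:6]#[N:3]>>C[B:8](c1ccc(F)cc1)[N:3]=[C:6]=[CH2:5]`, what does swapping the group on B8 do to the step?

Tutor: Let us begin with the bonds. B8-N3 has to form and B8-C5 has to break, and the boron passes from carbon C5 to nitrogen N3. In the same step C5-C6 rises to a double bond, and C6-N3 goes from a triple bond to a double bond, so the product has two double bonds in a row along C5, C6 and N3.

Now the change itself. B8 carries a methyl group and a benzene ring in both reactions. The ring has a nitro group para to B8 in the 4-nitrophenyl member and a fluorine in that position in the 4-fluorophenyl member. The ring stands directly on B8, an atom that gains one bond and loses another, and the varied substituent stands across the ring from that atom.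

Three things are open. How high is the barrier in each member? How far have the two bonds come at each transition state? Where does each step end?

Let us settle the terms for energies. The setting, unless another is named: electronic energy, ωB97M-V/def2-TZVP//B3LYP-D3(BJ)/def2-SVP, the gas phase, with a barrier measured from the reactant at its lowest located minimum. For the barrier itself, from the 4-nitrophenyl member to the 4-fluorophenyl member the barrier in electronic energy above the reactant at its lowest located minimum at ωB97M-V/def2-TZVP//B3LYP-D3(BJ)/def2-SVP in the gas phase goes up by 3.7 kcal/mol, from 25.0 kcal/mol to 28.7 kcal/mol.

Now look at each member's transition state, with B8-N3 and B8-C5 in view. How far has the forming bond come, and how far the breaking one? By bond order is meant the Wiberg bond order in the IAO basis, at B3LYP-D3(BJ)/def2-SVP. With that meaning in hand, the two members are about the same in the mean share of their change in bond order that the two forming and breaking bonds have made, the share of its change in bond order that B8-N3 has made, the share of its change in bond order that B8-C5 has made and the synchronicity, all at the transition state. As for its place on the path, the transition state is central in both members.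

Next comes the end of the step, where B8 is bonded to N3 in `C=C=NB(C)c1ccc([N+](=O)[O-])cc1` and in `C=C=NB(C)c1ccc(F)cc1`. For these two products, the reaction energy in electronic energy between the reactant and the product, each at its lowest located minimum at ωB97M-V/def2-TZVP//B3LYP-D3(BJ)/def2-SVP in the gas phase for the 4-fluorophenyl member, 1.0 kcal/mol, is higher than that for the 4-nitrophenyl member, -1.8 kcal/mol.

One comparison remains, on the two barriers again: the barrier in electronic energy above the reactant at its lowest located minimum at B3LYP-D3(BJ)/def2-SVP in the gas phase for the 4-nitrophenyl member, 25.4 kcal/mol, is lower than that for the 4-fluorophenyl member, 29.0 kcal/mol.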